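On seeing `C[N+:8](=[CH2:4])[CH2-:9].CC(C)[C:5]#[C:7]C>>CC(C)[C:5]1=[C:7](C)[CH2:4][N:8](C)[CH2:9]1`, the forecaster judged the left-hand molecule to be highly reactive and open at both carbon ends. As drawn, from left to right, this step is a 1,3-dipolar cycloaddition of an azomethine ylide to an alkyne. Partner A is `[CH2:4]=[N+:8]([CH2-:9])C`, which bears C4, N8 and C9, and partner B is `C[C:7]#[C:5]C(C)C`, which bears C5 and C7.

What can be read off the drawing before anything is computed? C4 and C9 are methylene ends, and both are joined to N8, which also carries a methyl group. C5 bears an isopropyl group and C7 bears a methyl group. The new bonds are C4-C7 and C9-C5, the C4-N8 double bond becomes single, and the product holds a ring of five atoms with a double bond between C5 and C7.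

What would govern the height of the barrier? The forecaster reasoned that partner A brought a high-lying filled orbital. The forecaster assumed that the alkyl groups of partner B did nothing to lower its empty orbital. The barrier was expected to depend on that filled orbital of partner A, with no help from an electron-poor partner.

Where on the path should the saddle point lie? The forecaster expected a strongly exothermic change to place the transition state early, with both new bonds still long.

And should the two new bonds differ? The forecaster reasoned that the two ends of partner A were identical. Any difference would then have to come from the groups on partner B. The isopropyl group on C5 was expected to hold back the approach of C9 slightly, and C9-C5 should then be a little longer than C4-C7.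

Each of these expectations needs a number to test it, and an energy means nothing until its terms are fixed. One thing has to be known before any energy: the setting, unless another is named: electronic energy, PBE0-D3(BJ)/def2-TZVP//B3LYP-D3(BJ)/def2-SVP, the gas phase, with a barrier measured from the complex of the two partners.

Is there a true saddle point between the two ends? The calculation locates one with a single imaginary frequency of 264i cm-1, and the path runs in one stage.

How high is that pass? The computed answer is a barrier of 5.6 kcal/mol at PBE0-D3(BJ)/def2-TZVP//B3LYP-D3(BJ)/def2-SVP in the gas phase, in electronic energy, above the complex of the two partners. The blind forecast of 15.0 kcal/mol for the barrier in electronic energy above the complex of the two partners at PBE0-D3(BJ)/def2-TZVP//B3LYP-D3(BJ)/def2-SVP in the gas phase turned out 9.4 kcal/mol too high.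

And what lies at the far side of the pass? The path ends with a reaction energy of -80.4 kcal/mol at PBE0-D3(BJ)/def2-TZVP//B3LYP-D3(BJ)/def2-SVP in the gas phase, in electronic energy, between the minima at the two ends of the path.

Now the geometry: how long is each new bond at the saddle point? The optimised structure has a C4-C7 distance of 2.51 Å at the transition state. The forecast of 2.27 Å for C4-C7 turned out 0.24 Å too short. The second bond shows a C9-C5 distance of 2.51 Å. The forecast of 2.34 Å for C9-C5 turned out 0.17 Å too short. C4-C7 at the transition state, 2.51 Å, and C9-C5, 2.51 Å, are about the same. For scale, the finished ring has a C4-C7 distance of 1.51 Å at the product end of the path and a C9-C5 distance of 1.51 Å.

Distances alone say little about electrons, so what do charges and bond orders add? One convention comes with them: the charges are IAO charges and the bond orders are of Wiberg's kind, in the IAO basis, at B3LYP-D3(BJ)/def2-SVP. Take a methylene end of partner A. The calculation has a charge of -0.39 e on C4 at the reactant end of the path and a charge of -0.31 e on C4 at the transition state. Take an alkyne carbon of partner B. Here the pair is a charge of -0.07 e on C5 at the reactant end of the path and a charge of -0.10 e on C5 at the transition state. Between the two molecules, partner A has given up 0.11 e of charge at the transition state, and partner B has taken up 0.11 e of charge at the transition state.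

What of the bonds themselves? The new ones stand at a bond order of 0.20 for C4-C7 at the transition state and a bond order of 0.20 for C9-C5. The old framework keeps a bond order of 1.35 for C4-N8, a bond order of 1.35 for N8-C9 and a bond order of 2.58 for C7-C5.

Does the motion across the saddle point fall on both new bonds? In the calculation, C4-C7 makes up 53% of the stretching of the two forming bonds in the imaginary mode, and C9-C5 makes up 47% of the stretching of the two forming bonds in the imaginary mode. The structure has a synchronicity of 0.99 at the transition state.

How far along the path, then, does the saddle point stand? The two forming bonds have made 19% of their change in bond order on average at the transition state. The blind forecast that the transition state would be early holds: the saddle point is early.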